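Let us start with what stands on the board. The reactant `N#[C:9]/[C:2](N)=[C:3](/N)[C:5]#N` is an alkene, C2 joined to C3 by a double bond. Each of these two carbons carries one amino group and one cyano group. The cyano carbon on C2 is C9, the cyano carbon on C3 is C5, and the two cyano groups are drawn on the same side of the double bond. The products are `N[C:2]#[C:3]N` and `N#[C:9][C:5]#N`. So we can read the bookkeeping straight off the drawing: C2-C9 breaks, C3-C5 breaks, and C5-C9 forms as the new bond between the two cyano carbons. What remains of the alkene is drawn with a triple bond between its carbons, each still bearing its amino group. The reacting atoms C2, C3, C5 and C9 make up a ring of four atoms at the saddle point.

What would one expect from these structures alone? The forecaster reasoned that a four-center process of this kind offers no balanced way for both bonds to break while the new one forms. It reasoned that the bond changes would therefore be staggered, so that the path should run in two stages through one saddle. The forecaster pictured C2-C9 stretching before C3-C5, and it thought that the lone pair of the amino nitrogen on C2 could support that departure. The forecaster judged the products to lie high in energy, and it inferred that the transition state would be late. For the barrier, the forecaster argued that the bonds given up should outweigh the bonds gained, and it expected a very costly climb through a forbidden arrangement.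

Now we walk the path from the reactant end. Two conventions before any value goes on the board: unless something else is named, an energy here is an electronic energy at B3LYP-D3(BJ)/def2-SVP in the gas phase, and a barrier is counted from the minimum at the reactant end of the path. Also, bond orders are Wiberg bond orders in the IAO basis and charges are IAO charges.

We look at the four-atom ring near the start of the stretch, and ask how close the two cyano carbons stand: at 1% of the stretch of the path in which the bonds change the electronic energy at B3LYP-D3(BJ)/def2-SVP in the gas phase is 25.9 kcal/mol above the minimum at the reactant end of the path, with C5-C9 at 2.26 Å (bond order 0.06), C3-C5 at 1.53 Å (1.02), C2-C9 at 1.43 Å (1.06).

Next we ask where on this stretch the top sits. On the location of the saddle point: the blind forecast that the transition state would be late does not hold: judged by how far the bond changes have come, the transition state is central. In the calculation, the transition state lies at 38% of the stretch of the path in which the bonds change.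

How high is that top? The optimised saddle point corresponds to a 92.5 kcal/mol barrier in electronic energy above the minimum at the reactant end of the path at B3LYP-D3(BJ)/def2-SVP in the gas phase. Beside it, on the same geometry, we write a 95.8 kcal/mol barrier in electronic energy above the minimum at the reactant end of the path at ωB97M-V/def2-TZVP//B3LYP-D3(BJ)/def2-SVP in the gas phase. The blind forecast of 85.0 kcal/mol for the barrier in electronic energy above the minimum at the reactant end of the path at B3LYP-D3(BJ)/def2-SVP in the gas phase came out 7.5 kcal/mol too low.

Which of the two carbon-cyano bonds goes when? Turning to the sequence: the blind forecast that C2-C9 would change before C3-C5 along the path does not hold: along the path C3-C5 changes before C2-C9. We mark both positions on the stretch: C3-C5 reaches half of its change at 24% of the stretch of the path in which the bonds change, and C2-C9 reaches half of its change at 77% of that stretch.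

As for the overall form of the path, the blind forecast that the path would run in two stages holds: the path runs in two stages through a single transition state, with no minimum between them.

Finally we go to the product end and look at the same three distances again, with an eye on what still links C9 to the remaining two-carbon unit: at 99% of the stretch of the path in which the bonds change the electronic energy at B3LYP-D3(BJ)/def2-SVP in the gas phase is 60.6 kcal/mol above the minimum at the reactant end of the path, with C5-C9 at 1.40 Å (bond order 1.12), C3-C5 at 2.99 Å (0.01), C2-C9 at 2.27 Å (0.17).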